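The drawing comes first: `O=[N+]([O-])[c:8]1nc[cH:7][n:9][n:1]1.COc1cccc([C:5]#[CH:3])c1>>COc1cccc(-[c:5]2[cH:7]cn[c:8]([N+](=O)[O-])[cH:3]2)c1.[N:9]#[N:1]`. In the six-membered ring of the left-hand molecule, a nitro group stands on C8, and C7, straight across the ring from it, carries a hydrogen. N1 is bonded to C8, N9 is bonded to C7, and N1 and N9 are bonded to each other. On the alkyne, C5 carries a phenyl ring with a methoxy group meta to the alkyne, and C3 carries a hydrogen. Comparing the two sides, C8-C3 and C7-C5 are the new bonds, while C8-N1 and N9-C7 are lost, and N1 and N9 leave as dinitrogen. In the new ring the nitro group stays on C8 and the phenyl ring stays on C5, with C3 and its hydrogen between them.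

The saddle point of this step and the minima on both sides were optimised at B3LYP-D3(BJ)/def2-SVP. As drawn, from left to right, this step is a Diels-Alder reaction of a triazine or pyridazine with an alkyne in which dinitrogen leaves in the same kinetic step. From the saddle point the path followed at this level leads down to the aromatic ring and dinitrogen and passes the bicyclic adduct's geometry without stopping at a minimum.

For a chemist planning this reaction, the open questions are plain. How high is the barrier at the level of the geometry? What do other levels make of the same saddle point? How far apart do their numbers lie? For what comes next, the level is B3LYP-D3(BJ)/def2-SVP in the gas phase, the energies are given in electronic energy and a barrier is counted from the separated molecules, unless something else is named. All other levels are single points on these optimised structures.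

The calculation arrives at a barrier that comes to 14.5 kcal/mol above the separated molecules, in electronic energy at B3LYP-D3(BJ)/def2-SVP in the gas phase. The first single point brings a barrier that comes to 24.1 kcal/mol above the separated molecules, in electronic energy at B3LYP/def2-SVP//B3LYP-D3(BJ)/def2-SVP in the gas phase. Next comes a barrier that comes to 11.3 kcal/mol above the separated molecules, in electronic energy at PBE0-D3(BJ)/def2-SVP//B3LYP-D3(BJ)/def2-SVP in the gas phase. Then there is a barrier that comes to 18.4 kcal/mol above the separated molecules, in electronic energy at ωB97X-D/def2-SVP//B3LYP-D3(BJ)/def2-SVP in the gas phase. The final single point brings a barrier that comes to 17.5 kcal/mol above the separated molecules, in electronic energy at M06-2X/6-311+G(d,p)//B3LYP-D3(BJ)/def2-SVP in the gas phase.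

Now the two ends of the reaction, taken as separate molecules. The calculation puts the step at a reaction energy of -106.9 kcal/mol between the separate, relaxed molecules of the two sides, in electronic energy at B3LYP-D3(BJ)/def2-SVP in the gas phase. The single points start with a reaction energy of -102.8 kcal/mol between the separate, relaxed molecules of the two sides, in electronic energy at B3LYP/def2-SVP//B3LYP-D3(BJ)/def2-SVP in the gas phase. Next comes a reaction energy of -108.6 kcal/mol between the separate, relaxed molecules of the two sides, in electronic energy at PBE0-D3(BJ)/def2-SVP//B3LYP-D3(BJ)/def2-SVP in the gas phase. Then there is a reaction energy of -109.0 kcal/mol between the separate, relaxed molecules of the two sides, in electronic energy at ωB97X-D/def2-SVP//B3LYP-D3(BJ)/def2-SVP in the gas phase. The final single point brings a reaction energy of -108.9 kcal/mol between the separate, relaxed molecules of the two sides, in electronic energy at M06-2X/6-311+G(d,p)//B3LYP-D3(BJ)/def2-SVP in the gas phase.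

Back to the barrier, and to the distance between the levels, taken in the same order. Set against B3LYP-D3(BJ)/def2-SVP, B3LYP/def2-SVP//B3LYP-D3(BJ)/def2-SVP raises the barrier, counted from the separated molecules, by 9.6 kcal/mol; both barriers are in electronic energy in the gas phase. Next, set against B3LYP-D3(BJ)/def2-SVP, PBE0-D3(BJ)/def2-SVP//B3LYP-D3(BJ)/def2-SVP lowers the barrier, counted from the separated molecules, by 3.2 kcal/mol; both barriers are in electronic energy in the gas phase. Then, set against B3LYP-D3(BJ)/def2-SVP, ωB97X-D/def2-SVP//B3LYP-D3(BJ)/def2-SVP raises the barrier, counted from the separated molecules, by 3.9 kcal/mol; both barriers are in electronic energy in the gas phase. Finally, set against B3LYP-D3(BJ)/def2-SVP, M06-2X/6-311+G(d,p)//B3LYP-D3(BJ)/def2-SVP raises the barrier, counted from the separated molecules, by 3.0 kcal/mol; both barriers are in electronic energy in the gas phase.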